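`C/[CH:5]=[C:7](/C)[C:3](N)=[C:8](N)N`

How much does the barrier of this ring closure depend on the level of theory?

Let us begin with the ring in which the bonds change: at the saddle point the reacting atoms C5, C7, C3 and C8 form a ring of four atoms. The reaction as drawn is `C/[CH:5]=[C:7](/C)[C:3](N)=[C:8](N)N>>C[C@H:5]1[C:8](N)(N)[C:3](N)=[C:7]1C`. Read the left side along the chain. C5 carries one methyl group and C7 another, C3 bears one amino group and C8 two. C5 and C7 share a double bond, and so do C3 and C8. Now read across the arrow. C8-C5 is the new bond, and it closes the ring. C3-C8 drops to a single bond, C7-C5 drops to a single bond, and C3-C7 rises to a double bond. Every atom of the chain stays in the product, a four-membered ring.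

The saddle point and the minima on both sides were optimised at B3LYP-D3(BJ)/def2-SVP, and every other level here is a single point on those geometries. Three things stay open. How high is the saddle point above the open chain? What does going to each other level do to that number? What becomes of the energy between the two ends?

What follows is electronic energy at B3LYP-D3(BJ)/def2-SVP in the gas phase wherever nothing else is named, with each barrier counted from the minimum at the reactant end of the path.

Start with the dispersion term. At B3LYP-D3(BJ)/def2-SVP, in electronic energy, the D3(BJ) dispersion term moves the barrier, counted from the minimum at the reactant end of the path, by 0.1 kcal/mol, which counts as about the same. Now a change of level. In electronic energy in the gas phase, the change from B3LYP-D3(BJ)/def2-SVP to M06-2X/def2-TZVP//B3LYP-D3(BJ)/def2-SVP raises the barrier, counted from the minimum at the reactant end of the path, by 3.6 kcal/mol. One further change remains. In electronic energy in the gas phase, the change from B3LYP-D3(BJ)/def2-SVP to ωB97M-V/def2-TZVP//B3LYP-D3(BJ)/def2-SVP raises the barrier, counted from the minimum at the reactant end of the path, by 1.9 kcal/mol.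

Now the barriers themselves, level by level. The closure of the ring needs a barrier in electronic energy above the minimum at the reactant end of the path at B3LYP-D3(BJ)/def2-SVP in the gas phase that comes to 40.1 kcal/mol. The same saddle point also carries a barrier in electronic energy above the minimum at the reactant end of the path at B3LYP/def2-SVP//B3LYP-D3(BJ)/def2-SVP in the gas phase that comes to 40.2 kcal/mol. Next in the row stands a barrier in electronic energy above the minimum at the reactant end of the path at M06-2X/def2-TZVP//B3LYP-D3(BJ)/def2-SVP in the gas phase that comes to 43.7 kcal/mol. The row ends with a barrier in electronic energy above the minimum at the reactant end of the path at ωB97M-V/def2-TZVP//B3LYP-D3(BJ)/def2-SVP in the gas phase that comes to 42.0 kcal/mol.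

What of the two ends of the path? Between the open chain and the ring, the calculation arrives at a reaction energy of 8.8 kcal/mol in electronic energy between the minima at the two ends of the path at B3LYP-D3(BJ)/def2-SVP in the gas phase. The same pair of structures also has a reaction energy of 8.0 kcal/mol in electronic energy between the minima at the two ends of the path at B3LYP/def2-SVP//B3LYP-D3(BJ)/def2-SVP in the gas phase. Next comes a reaction energy of 7.1 kcal/mol in electronic energy between the minima at the two ends of the path at M06-2X/def2-TZVP//B3LYP-D3(BJ)/def2-SVP in the gas phase. The row closes with a reaction energy of 4.6 kcal/mol in electronic energy between the minima at the two ends of the path at ωB97M-V/def2-TZVP//B3LYP-D3(BJ)/def2-SVP in the gas phase.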